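In the step `O=[C:11]1[C@@H:1]2[C:5](C(F)(F)F)=[CH:3][C@H:7]([O:9]1)[C:4](C(F)(F)F)=[CH:8]2>>O=[C:11]=[O:9].FC(F)(F)[c:5]1[cH:1][cH:8][c:4](C(F)(F)F)[cH:7][cH:3]1`, what is each molecule, and which bonds between the labelled atoms are gone or new on the product side?

As drawn, from left to right, this step is a retro-Diels-Alder loss of carbon dioxide from the bicyclic adduct of a 2-pyrone and an alkyne.

The reacting atoms C1 and C7 each carry one hydrogen. C1 is bonded to the carbonyl carbon C11, C7 is bonded to the oxygen O9, and C11 and O9 are bonded to each other within an ester group. Next to C1 stand C5, which bears a trifluoromethyl group, and C8, which bears a hydrogen. Next to C7 stand C4, which bears another trifluoromethyl group, and C3, which bears a hydrogen. Three bridges join C1 and C7 in the reactant: one through C5 and C3, one through C8 and C4, and one through C11 and O9. The bridges through carbon alone each contain one carbon-carbon double bond, C5-C3 and C8-C4.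

The product side has two separate molecules. One is carbon dioxide, made up of C11, its carbonyl oxygen and O9. The other is a benzene ring with its carbons in the order C5, C1, C8, C4, C7, C3, and its two trifluoromethyl groups stand para to each other on C5 and C4.

C1-C11 breaks, and C7-O9 breaks. No new bond joins two atoms that are unbonded in the reactant. O9-C11 rises to a double bond. C1-C5, C1-C8, C3-C7 and C7-C4 gain double-bond character as bonds of the benzene ring, and C5-C3 and C8-C4 become bonds of that ring.

All energies are electronic energies in the gas phase; by reaction energy is meant the difference between the separate, relaxed molecules of the two sides; one set of geometries, optimised at B3LYP-D3(BJ)/def2-SVP, serves both levels. At B3LYP-D3(BJ)/def2-SVP this step's reaction energy is -48.2 kcal/mol; at ωB97M-V/def2-TZVP it is -45.0 kcal/mol; that is a shift of +3.2 kcal/mol. Over 367 counted steps of this class, the shift has its median at +3.6 kcal/mol; +3.0 kcal/mol to +4.4 kcal/mol holds eight of ten; this step, one of those counted, lies inside that span. For a further step of this class, the estimate of the reaction energy at ωB97M-V/def2-TZVP is the value at B3LYP-D3(BJ)/def2-SVP plus 3.6 kcal/mol, usually to within 0.8 kcal/mol (how far the span above reaches from its median); that margin is on the change of level alone. Applied to this step, the rule turns -48.2 kcal/mol into -44.6 kcal/mol (plus 3.6 kcal/mol), where ωB97M-V/def2-TZVP gives -45.0 kcal/mol, a gap of 0.4 kcal/mol, inside the margin.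

How often such an estimate holds was counted on some computed cases of the class; for further cases it may hold less often.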